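What can be said about this barrier before anything is computed for this molecule? The drawings come first, and they are the only thing available at the start. The reactant is `Cc1ccoc1O`, with labels `C[c:8]1[c:1](O)o[cH:4][cH:7]1`: a five-membered ring of four carbons and one oxygen, in which C1 carries a hydroxyl group and C8 a methyl group, while C4 and C7 carry one hydrogen apiece. The ring oxygen sits between C1 and C4. The product is `CC1=CC2OC12O`, with labels `C[C:8]1=[CH:7][CH:4]2O[C:1]21O`.

Which bonds must change to get from one drawing to the other? C1-C4 forms, right across the ring. C1 and C4 are already joined through the oxygen, so a three-membered ring closes, and the four carbons are left as a four-membered ring fused to it. In the product drawing C1-C8 drops to a single bond, C8-C7 rises to a double bond, and C4-C7 drops to a single bond. One bond forms and none breaks.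

Is there a set of related reactions to lean on, and what exactly makes them related?

The class is defined by the bonds that form and change their bond order (C1-C4 forms, and C1-C8 and C8-C7 and C4-C7 change their bond order), by one reactant molecule and by the RGD1 data set, computed anew at B3LYP-D3(BJ)/def2-SVP; nothing else is shared by rule. The numbers of the class are counted over the 39 reactions of this class from the RGD1 data set that we have computed anew, each with a path of our own that joins its two ends.

Before a number is borrowed from such a set, a sceptic wants to know what the energies mean. For what comes next, the level is ωB97M-V/def2-TZVP//B3LYP-D3(BJ)/def2-SVP in the gas phase and the energies are given in electronic energy, unless something else is named; a barrier is counted from the minimum at the reactant end of the path.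

How close does such a borrowed number come when it is tested on the set itself? The test yields a mean absolute error of 5.7 kcal/mol for the card's own estimate of the barrier in electronic energy (the median of the other members), each member left out in turn. How often does it land close? By the same count, for 23% of the members the left-out estimate lies within two kcal/mol of the calculated barrier.

With that warning in hand, where does the set lie? Its anchor is a median barrier of the class of 86.2 kcal/mol in electronic energy above the minimum at the reactant end of the path. How wide is the spread around it? The one end is marked by a 10th-percentile barrier of the class of 75.5 kcal/mol. The other end is marked by a 90th-percentile barrier of the class of 91.3 kcal/mol. As for the energy between the two ends of the path, the set has a median reaction energy of the class of 57.2 kcal/mol in electronic energy.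

What does this yield for the molecule at hand, and how did it fare? Here the class card's estimate of 86.1 kcal/mol for the barrier in electronic energy above the minimum at the reactant end of the path at ωB97M-V/def2-TZVP//B3LYP-D3(BJ)/def2-SVP in the gas phase, made without this reaction, came out 5.0 kcal/mol too low.

What did the calculation on the molecule itself find? The climb to the saddle point comes out as a barrier of 91.1 kcal/mol in electronic energy above the minimum at the reactant end of the path at ωB97M-V/def2-TZVP//B3LYP-D3(BJ)/def2-SVP in the gas phase. Where does the product lie? The path ends with a reaction energy of 61.3 kcal/mol in electronic energy between the minima at the two ends of the path at ωB97M-V/def2-TZVP//B3LYP-D3(BJ)/def2-SVP in the gas phase. Where along the path does the top sit? In the calculation, the saddle point is central.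

The remaining question is one of geometry: how close have C1 and C4 come when the reacting atoms stand at the top? The related reactions show a median C1-C4 length of 1.86 Å at the transition states of the class. Carried over to this molecule, the class card's estimate of 1.86 Å for C1-C4 at the transition state, made without this reaction, came out 0.05 Å too short. The optimised saddle point of this reaction itself has a C1-C4 distance of 1.91 Å at the transition state.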